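Start with what is drawn, because the ends of the two molecules are what matter here. In `CC[N+:1](=[CH2:6])[O-:2]` an ethyl group sits on N1, which carries the positive charge. O2 is bonded to N1 and carries the negative charge, and C6 is a methylene end, double-bonded to N1. In `FC[C:5]#[CH:3]` the triple bond joins C3 and C5. C3 carries one hydrogen, and C5 carries the fluoromethyl group.

What can these two molecules do? Each end of the one bonds to an end of the other, and a ring of five atoms closes, with N1 in it. There are two ways to pair the ends, and each goes by a name. One is the substituted carbon at oxygen path, `CC[N+:1](=[CH2:6])[O-:2].FC[C:5]#[CH:3]>>CC[N:1]1[CH2:6][CH:3]=[C:5](CF)[O:2]1`: C6-C3 forms and O2-C5 forms, giving `CCN1CC=C(CF)O1`. The other is the substituted carbon at carbon path, `CC[N+:1](=[CH2:6])[O-:2].FC[C:5]#[CH:3]>>CC[N:1]1[CH2:6][C:5](CF)=[CH:3][O:2]1`: C6-C5 forms and O2-C3 forms, giving `CC[N:1]1[CH2:6][C:5](CF)=[CH:3][O:2]1`. In either product C6-N1 drops to a single bond, and the triple bond between C3 and C5 becomes a double bond. The two products differ in where the fluoromethyl group stands on the ring: on the carbon next to O2 in one, on the carbon next to C6 in the other.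

Which way would you bet from the structures alone? The forecaster mistakenly reasoned that pairing C5 with O2 would keep the fluoromethyl group farther away from the ethyl group, though the groups end up the same number of bonds apart in either pairing. It argued that O2 would be the more nucleophilic end of its molecule. The forecaster thought that the fluoromethyl group would pull some electron density from C5, and it reasoned that C5 would then be the better acceptor for O2. On those premises, the forecaster judged that both effects would point the same way. The forecaster expected that the substituted carbon at oxygen path would have the lower barrier, and it guessed a definite size for the gap.

For what follows, here the level is ωB97M-V/def2-TZVP//B3LYP-D3(BJ)/def2-SVP in the gas phase, energies are told in electronic energy and a barrier is measured from the separated molecules, save where something else is named. The blind forecast that the substituted carbon at oxygen path would have the lower barrier holds: the barrier in electronic energy above the separated molecules at ωB97M-V/def2-TZVP//B3LYP-D3(BJ)/def2-SVP in the gas phase on the substituted carbon at carbon path, 11.1 kcal/mol, is higher than that on the substituted carbon at oxygen path, 10.0 kcal/mol. As to the size of the gap, the blind forecast of 2.0 kcal/mol for the gap by which the substituted carbon at oxygen path would lie below the other, both barriers taken in electronic energy above the separated molecules at ωB97M-V/def2-TZVP//B3LYP-D3(BJ)/def2-SVP in the gas phase, came out 0.9 kcal/mol too large, which counts as a hit.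

Now walk along each path to its transition state. In both paths the reacting atoms form a ring of five atoms there. How do you measure how far a bond has come? Bond orders are Wiberg bond orders in the IAO basis, at B3LYP-D3(BJ)/def2-SVP. Take the substituted carbon at oxygen path. C6-C3 stands at 36% of its change in bond order at the transition state of the substituted carbon at oxygen path, and O2-C5 stands at 25% of its change in bond order. Your next stop is the substituted carbon at carbon path. C6-C5 stands at 33% of its change in bond order at the transition state of the substituted carbon at carbon path, and O2-C3 stands at 31% of its change in bond order. At the transition state of the substituted carbon at carbon path, C6-C5 and O2-C3 are about equally far along.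

With both paths walked, set their barriers side by side. The barrier in electronic energy above the separated molecules at ωB97M-V/def2-TZVP//B3LYP-D3(BJ)/def2-SVP in the gas phase of the substituted carbon at carbon path lies 1.1 kcal/mol above that of the substituted carbon at oxygen path. The substituted carbon at oxygen path is favoured over the substituted carbon at carbon path, of the paths computed.

What sets the two transition states apart? Where on the path do they stand? The transition state is early in both paths. And the share of the bond change made by that point? The mean share of their change in bond order that the two forming bonds have made at the transition state of the substituted carbon at oxygen path, 30%, and that at the transition state of the substituted carbon at carbon path, 32%, are about the same. How evenly do the two forming bonds share the work? The synchronicity at the transition state of the substituted carbon at carbon path, 0.97, is larger than that at the transition state of the substituted carbon at oxygen path, 0.83. Do the products tell the paths apart? The reaction energy in electronic energy between the separate, relaxed molecules of the two sides at ωB97M-V/def2-TZVP//B3LYP-D3(BJ)/def2-SVP in the gas phase on the substituted carbon at oxygen path, -52.9 kcal/mol, and that on the substituted carbon at carbon path, -53.0 kcal/mol, are about the same. There is one further pair of barriers for you to see: the barrier in electronic energy above the separated molecules at B3LYP-D3(BJ)/def2-SVP in the gas phase on the substituted carbon at oxygen path, 5.3 kcal/mol, and that on the substituted carbon at carbon path, 5.2 kcal/mol, are about the same.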